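`C[C:7](=[O:5])[CH:4]=[C:1]=[O:2].N#Cc1cccc([CH:6]=[O:3])c1>>C[C:7]1=[CH:4][C:1](=[O:2])[O:3][C@H:6](c2cccc(C#N)c2)[O:5]1`

`C[C:7](=[O:5])[CH:4]=[C:1]=[O:2].COC(OC)[CH:6]=[O:3]>>COC(OC)[C@H:6]1[O:5][C:7](C)=[CH:4][C:1](=[O:2])[O:3]1`

Taken from left to right as drawn, the one reaction is a [4+2] cycloaddition of an alpha-oxoketene with a carbonyl compound to a 1,3-dioxin-4-one and so is the other.

The single change between the two structures is the group on C6: the 3-cyanophenyl member has a 3-cyanophenyl ring there, the dimethoxymethyl member a dimethoxymethyl group. On the left-hand side of each reaction stand two molecules. One is the same in both members: C7 carries a methyl group and is double-bonded to O5, and it is joined through C4 to the ketene carbon C1, which carries O2. The other is an aldehyde, with C6 double-bonded to O3. On the right-hand side stands one molecule, with a six-membered ring of C7, C4, C1, O3, C6 and O5. The right-hand side has two bonds that the left-hand side has not: O5-C6 and C1-O3. No two atoms bonded on the left are separated on the right. O5-C7, C4-C1 and C6-O3 each drop to a single bond, and C7-C4 rises to a double bond. The varied group sits directly on C6, an atom whose bonds change: on the aldehyde carbon on the left, on the ring carbon between O3 and O5 on the right. In the 3-cyanophenyl member a ring carbon is bonded to C6, and the cyano group stands further off, two ring bonds from that carbon. In the dimethoxymethyl member the group's central carbon is bonded to C6, and the two methoxy groups stand on that carbon.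

Reaction energies are ranked with their signs, the more negative being the lower, and not ranked at 1.0 kcal/mol or less apart; what is compared throughout is the electronic reaction energy in the gas phase; right-hand side less left-hand side, taken between the separate, relaxed molecules of the two sides: that is either member's reaction energy; at neither level is a structure relaxed again: reactants and products stand as optimised at B3LYP-D3(BJ)/def2-SVP.

At B3LYP-D3(BJ)/def2-SVP, -29.5 kcal/mol is computed as the reaction energy of the 3-cyanophenyl member, -35.4 kcal/mol as that of the dimethoxymethyl member; the difference comes to 5.9 kcal/mol, and the lower value belongs to the dimethoxymethyl member.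

At ωB97M-V/def2-TZVP the reaction energy of the 3-cyanophenyl member is -28.7 kcal/mol and that of the dimethoxymethyl member -33.3 kcal/mol: a difference of 4.6 kcal/mol, and the dimethoxymethyl member lies lower.

Run the dimethoxymethyl member's reaction forwards and the 3-cyanophenyl member's backwards, on paper: the energy of that exchange is the dimethoxymethyl member's reaction energy less the 3-cyanophenyl member's.

The step from B3LYP-D3(BJ)/def2-SVP to ωB97M-V/def2-TZVP changes the reaction energy of the 3-cyanophenyl member by +0.8 kcal/mol and that of the dimethoxymethyl member by +2.1 kcal/mol; the difference was -5.9 kcal/mol and becomes -4.6 kcal/mol: a change of 1.3 kcal/mol.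

Within the class (824 counted pairs from 468 reactions), 0.6 kcal/mol is the median size of a difference's change, 1.3 kcal/mol that of a reaction energy's shift; in eight pairs out of ten the change is 1.4 kcal/mol or less; of 551 pairs with a lower member at B3LYP-D3(BJ)/def2-SVP, that member is still the lower at ωB97M-V/def2-TZVP in 472, the other one in 1, and the call is too close in 78; that count includes this pair.

On a further pair from this class, carry the difference at B3LYP-D3(BJ)/def2-SVP over unchanged; eight times out of ten the difference at ωB97M-V/def2-TZVP lies within 1.4 kcal/mol of that; the lower member stays the lower in 472 of 551 pairs that can be ranked; the 0.6 kcal/mol of a difference compares with 1.3 kcal/mol for a reaction energy on its own: at least double; the 1.4 kcal/mol reflects how the differences scatter, not how accurate either level is.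

This pair: a change of 1.3 kcal/mol in the difference, within the 1.4 kcal/mol that covers eight pairs in ten; and the dimethoxymethyl member keeps the lower reaction energy from B3LYP-D3(BJ)/def2-SVP to ωB97M-V/def2-TZVP.

How often such an estimate holds was counted on some computed cases of the class; for further cases it may hold less often.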